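What does "the barrier" mean for the step `F[C:2]Cl.Fc1ccc([SiH3:8])cc1>>Fc1ccc([SiH2:8][C@H:2](F)Cl)cc1`?

The bonds C2-Si8 and C2-H8 form, and the bond Si8-H8 breaks. C2 starts with two bonds, to fluorine and to chlorine, and ends with four. Si8 stays bonded to the fluorine-bearing benzene ring and to its two other hydrogens. The step drawn here, read from left to right, is an insertion of a singlet carbene into the Si-H bond of a hydrosilane.

How high is the saddle point of this step? In which kind of energy, and counted from which starting point? The level is ωB97M-V/def2-TZVP//B3LYP-D3(BJ)/def2-SVP in the gas phase, the energies are given in electronic energy and a barrier is counted from the separated molecules, unless something else is named. On that count the calculation arrives at a barrier of 3.7 kcal/mol above the separated molecules, in electronic energy at ωB97M-V/def2-TZVP//B3LYP-D3(BJ)/def2-SVP in the gas phase.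

Zero-point energy is the next term. With it the step has a barrier of 4.9 kcal/mol above the separated molecules, in electronic energy with zero-point energy at ωB97M-V/def2-TZVP//B3LYP-D3(BJ)/def2-SVP in the gas phase.

The next quantity is the heat taken up at constant pressure in reaching the saddle point from the starting point. For this step the computed value is a barrier of 4.2 kcal/mol above the separated molecules, in enthalpy at ωB97M-V/def2-TZVP//B3LYP-D3(BJ)/def2-SVP in the gas phase.

Free energy follows, at first with every mode treated as harmonic. Here the step shows a barrier of 17.9 kcal/mol above the separated molecules, in free energy (harmonic, 1 atm) at ωB97M-V/def2-TZVP//B3LYP-D3(BJ)/def2-SVP in the gas phase. The barrier, counted from the separated molecules, rises by 14.2 kcal/mol when free energy (harmonic, 1 atm) takes the place of electronic energy at B3LYP-D3(BJ)/def2-SVP in the gas phase.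

What of the treatment of low modes? That treatment brings a barrier of 18.1 kcal/mol above the separated molecules, in free energy (low modes after Grimme, 1 atm) at ωB97M-V/def2-TZVP//B3LYP-D3(BJ)/def2-SVP in the gas phase.

The remaining choice is the standard state. Harmonic modes on the molar standard state give a barrier of 16.0 kcal/mol above the separated molecules, in free energy (harmonic, 1 M) at ωB97M-V/def2-TZVP//B3LYP-D3(BJ)/def2-SVP in the gas phase. The low-mode treatment on the molar standard state gives a barrier of 16.2 kcal/mol above the separated molecules, in free energy (low modes after Grimme, 1 M) at ωB97M-V/def2-TZVP//B3LYP-D3(BJ)/def2-SVP in the gas phase.

From where is the barrier counted? Every value so far starts at the separated molecules. The two partners also form a complex, the minimum at the reactant end of the path, and this minimum is a second starting point. Counted from there, the step has a barrier of 7.9 kcal/mol above the complex of the two partners, in electronic energy at ωB97M-V/def2-TZVP//B3LYP-D3(BJ)/def2-SVP in the gas phase. The same minimum serves for the molar free energy, where the calculation yields a barrier of 10.0 kcal/mol above the complex of the two partners, in free energy (harmonic, 1 M) at ωB97M-V/def2-TZVP//B3LYP-D3(BJ)/def2-SVP in the gas phase.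

How far apart do the two zeros lie? Counted from the complex of the two partners the barrier in electronic energy at B3LYP-D3(BJ)/def2-SVP in the gas phase is 6.7 kcal/mol higher than counted from the separated molecules. Keep basis-set superposition in mind: with a double-zeta basis, partners that sit close use each other's basis functions, so the complex and the saddle point both come out a few kcal/mol too low relative to the separated molecules.

Where does the step lead? It ends at `Fc1ccc([SiH2:8][C@H:2](F)Cl)cc1`, with C2 bonded to Si8 and to the former H8. The path has a reaction energy that comes to -64.9 kcal/mol between the minima at the two ends of the path, in electronic energy at ωB97M-V/def2-TZVP//B3LYP-D3(BJ)/def2-SVP in the gas phase. The calculation yields a reaction energy that comes to -65.5 kcal/mol between the minima at the two ends of the path, in electronic energy at B3LYP-D3(BJ)/def2-SVP in the gas phase.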